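`C[S@:3]([CH2:7][CH3:6])=[N:8]S(=O)(=O)CC#N`

Sulfur S3 carries a methyl group and an ethyl group and is doubly bonded to N8, and N8 bears a sulfonyl group whose sulfur holds a cyanomethyl group. C7 is the ethyl carbon attached to S3, and C6 is the terminal ethyl carbon that holds H6. The step as drawn reads `C[S@:3]([CH2:7][CH3:6])=[N:8]S(=O)(=O)CC#N>>[CH2:6]=[CH2:7].C[S:3][NH:8]S(=O)(=O)CC#N`. H6-C6 and C7-S3 break, and H6-N8 forms. C6-C7 rises to a double bond.

The step drawn here, read from left to right, is a syn elimination of a sulfilimine over five centres, the nitrogen taking the beta hydrogen, giving an alkene and a sulfenamide.

From these structures, N8 would act as an internal base toward the hydrogen on C6. The forecaster reasoned that the sulfonyl group would pull electron density from nitrogen and make the proton abstraction somewhat harder. The same pull should soften the sulfur-nitrogen linkage that must reorganize. With only primary hydrogens on C6, the forecaster expected no extra help for the developing double bond. From these points the forecaster inferred a single figure for the barrier. The sulfur-nitrogen linkage should relax to a normal single bond on the way to the products. The forecaster expected the step to be endothermic in electronic energy.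

What follows is electronic energy at ωB97M-V/def2-TZVP on geometries from B3LYP-D3(BJ)/def2-SVP in the gas phase wherever nothing else is named, with each barrier counted from the reactant at its lowest located minimum. The climb to the saddle point starts from the bare electronic energy, and here the step faces a barrier in electronic energy above the reactant at its lowest located minimum at ωB97M-V/def2-TZVP//B3LYP-D3(BJ)/def2-SVP in the gas phase that comes to 35.8 kcal/mol. The blind forecast of 30.0 kcal/mol for the barrier in electronic energy above the reactant at its lowest located minimum at ωB97M-V/def2-TZVP//B3LYP-D3(BJ)/def2-SVP in the gas phase came out 5.8 kcal/mol too low.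

Zero-point energy is the vibrational energy that a molecule retains even in its lowest vibrational state. Counting it gives a barrier in electronic energy with zero-point energy above the reactant at its lowest located minimum at ωB97M-V/def2-TZVP//B3LYP-D3(BJ)/def2-SVP in the gas phase that comes to 31.9 kcal/mol. Going from electronic energy to electronic energy with zero-point energy at B3LYP-D3(BJ)/def2-SVP in the gas phase lowers the barrier, counted from the reactant at its lowest located minimum, by 3.9 kcal/mol. Enthalpy is the next kind of energy, and it brings a barrier in enthalpy above the reactant at its lowest located minimum at ωB97M-V/def2-TZVP//B3LYP-D3(BJ)/def2-SVP in the gas phase that comes to 31.7 kcal/mol. Going from electronic energy to enthalpy at B3LYP-D3(BJ)/def2-SVP in the gas phase lowers the barrier, counted from the reactant at its lowest located minimum, by 4.1 kcal/mol. Free energy comes next and yields a barrier in free energy (harmonic, 1 atm) above the reactant at its lowest located minimum at ωB97M-V/def2-TZVP//B3LYP-D3(BJ)/def2-SVP in the gas phase that comes to 32.3 kcal/mol. Going from electronic energy to free energy (harmonic, 1 atm) at B3LYP-D3(BJ)/def2-SVP in the gas phase lowers the barrier, counted from the reactant at its lowest located minimum, by 3.5 kcal/mol. The treatment of the low modes then enters, and the step shows a barrier in free energy (low modes after Grimme, 1 atm) above the reactant at its lowest located minimum at ωB97M-V/def2-TZVP//B3LYP-D3(BJ)/def2-SVP in the gas phase that comes to 32.0 kcal/mol. A change of standard state yields a barrier in free energy (harmonic, 1 M) above the reactant at its lowest located minimum at ωB97M-V/def2-TZVP//B3LYP-D3(BJ)/def2-SVP in the gas phase that comes to 32.3 kcal/mol. With both changes the step shows a barrier in free energy (low modes after Grimme, 1 M) above the reactant at its lowest located minimum at ωB97M-V/def2-TZVP//B3LYP-D3(BJ)/def2-SVP in the gas phase that comes to 32.0 kcal/mol.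

The remaining question is where the step leads. The path closes on a reaction energy in electronic energy between the minima at the two ends of the path at B3LYP-D3(BJ)/def2-SVP in the gas phase that comes to -0.2 kcal/mol. The step also has a reaction energy in electronic energy between the minima at the two ends of the path at ωB97M-V/def2-TZVP//B3LYP-D3(BJ)/def2-SVP in the gas phase that comes to 8.0 kcal/mol. The two sides give a reaction energy in electronic energy between the separate, relaxed molecules of the two sides at ωB97M-V/def2-TZVP//B3LYP-D3(BJ)/def2-SVP in the gas phase that comes to 10.3 kcal/mol. The blind forecast of 8.0 kcal/mol for the reaction energy in electronic energy between the separate, relaxed molecules of the two sides at ωB97M-V/def2-TZVP//B3LYP-D3(BJ)/def2-SVP in the gas phase came out 2.3 kcal/mol too low.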